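`c1cc(-c2ccoc2)[n:6][c:8]([N:4]=[N+:3]=[N-:2])c1>>c1cc(-c2ccoc2)[n:6]2[n:2][n:3][n:4][c:8]2c1`

`Clc1cccc(-c2ccc[c:8]([N:4]=[N+:3]=[N-:2])[n:6]2)c1>>Clc1cccc(-c2ccc[c:8]3[n:4][n:3][n:2][n:6]23)c1`

The pair shown is made of two reactions of a single class: each time, from left to right as drawn, an azide-tetrazole ring closure.

The 3-furyl member and the 3-chlorophenyl member share one reacting core. On the left-hand side of each stands a pyridine ring with N6 as its ring nitrogen; C8, a ring neighbour of N6, carries an open azide chain, bonded through N4, with N3 in the middle and N2 at the end. N2 and N6 share no bond there. On the right-hand side stands a bicyclic molecule made of the same atoms: a five-membered tetrazole ring fused to the six-membered ring. The new bond is N6-N2, the one bond that forms. It closes the chain onto the ring nitrogen, and N6, N2, N3, N4 and C8 make up the new ring, with N6 and C8 as the two atoms common to both rings. No bond is gone as drawn. The one group changed is the substituent on the other ring neighbour of N6: a 3-furyl group, a five-membered oxygen ring bonded through a ring carbon, in the 3-furyl member, and a 3-chlorophenyl group in the 3-chlorophenyl member. On both sides of each reaction the group is attached to that same carbon. It therefore stands one atom away from N6, outside the new ring.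

The four numbers rest on the structures optimised at B3LYP-D3(BJ)/def2-SVP; lower means more negative or less positive, and a lower member is named only where the two differ by more than 1.0 kcal/mol; neither the kind of energy nor the medium changes: each number is an electronic reaction energy in the gas phase; for both members the reaction energy is taken between the reactant and the product, each at its lowest located minimum, right-hand side less left-hand side. The 3-furyl member's reaction energy at B3LYP-D3(BJ)/def2-SVP amounts to 0.0 kcal/mol, the 3-chlorophenyl member's to 3.5 kcal/mol: the 3-furyl member is lower in reaction energy by 3.5 kcal/mol. At B3LYP-D3(BJ)/def2-TZVP the 3-furyl member shows a reaction energy of 0.3 kcal/mol, the 3-chlorophenyl member one of 3.0 kcal/mol: a difference of 2.7 kcal/mol, and the 3-furyl member lies lower. The difference, the 3-chlorophenyl member's reaction energy less the 3-furyl member's, is what a formal exchange would cost or give: the 3-chlorophenyl member's reaction forwards together with the 3-furyl member's backwards. The 3-furyl member's reaction energy shifts by +0.3 kcal/mol between B3LYP-D3(BJ)/def2-SVP and B3LYP-D3(BJ)/def2-TZVP; the 3-chlorophenyl member's shifts by -0.5 kcal/mol; the difference between the two changes by 0.8 kcal/mol, from +3.5 kcal/mol to +2.7 kcal/mol. Within the class (447 counted pairs from 391 reactions), signs aside, the median is 0.1 kcal/mol for a reaction energy's shift and 0.1 kcal/mol for a difference's change, and 0.3 kcal/mol bounds the change in eight pairs out of ten; 162 pairs can be ranked at B3LYP-D3(BJ)/def2-SVP, and at B3LYP-D3(BJ)/def2-TZVP the ranking is unchanged in 153, reversed in none and lost, as too close, in 9; this pair is one of the pairs counted for the class. For one more pair from the class, carry the difference at B3LYP-D3(BJ)/def2-SVP over unchanged; eight times out of ten the difference at B3LYP-D3(BJ)/def2-TZVP lies within 0.3 kcal/mol of that; in 153 of the 162 ranked pairs the lower member stays the same; single reaction energies are shifted no more than differences in this class: 0.1 kcal/mol against 0.1 kcal/mol in the median; the counts compare one setting with the other and give no verdict on either level. Held against that rule, this pair's difference changes by 0.8 kcal/mol, outside the rule's 0.3 kcal/mol; the 3-furyl member stays the lower member, at B3LYP-D3(BJ)/def2-SVP and at B3LYP-D3(BJ)/def2-TZVP.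

How often such an estimate holds was counted on some computed cases of the class; for further cases it may hold less often.

The reaction energies are better taken from ωB97M-V/def2-TZVP, which on the same geometries gives -4.7 kcal/mol for the 3-furyl member and -2.5 kcal/mol for the 3-chlorophenyl member. In electronic energy each step is therefore downhill, not uphill.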